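`CC(C)(C)[N:5]=[N+:2]=[N-:3].C[C:8]#[C:4]Br>>CC(C)(C)[n:5]1[n:2][n:3][c:4](Br)[c:8]1C`

`COc1cccc([N:5]=[N+:2]=[N-:3])c1.C[C:8]#[C:4]Br>>COc1cccc(-[n:5]2[n:2][n:3][c:4](Br)[c:8]2C)c1`

As drawn, from left to right, either reaction is a 1,3-dipolar cycloaddition of an azide to an alkyne.

One change separates the two structures: the group on N5. The tert-butyl member has a tert-butyl group there, attached through its quaternary carbon. The 3-methoxyphenyl member has a benzene ring there, attached through a ring carbon, with a methoxy group meta to that carbon. The methoxy oxygen is four bonds from N5.

Now the molecules. Each azide is a chain of three nitrogens: N5 carries the group, N2 in the middle has the formal plus charge, and N3 at the end has the formal minus charge. The partner is the same in both members, a bromoalkyne. C8 carries a methyl group, C4 carries bromine, and C8-C4 is the triple bond.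

Two bonds form in both reactions: N5-C8 and N3-C4. No bond is drawn as breaking. C8-C4 starts as a triple bond and ends as a ring bond, and N2-N3 ends as a ring bond too. N5 gains a bond, so the changed group sits directly on a reacting atom.

Each product is a neutral triazole, its five ring atoms running N5, N2, N3, C4, C8. Bromine stays on C4, the methyl group stays on C8, and N5 keeps its group: tert-butyl in one product, 3-methoxyphenyl in the other.

For either member a barrier is the height above the separated molecules; electronic energy and the gas phase hold for every barrier here; a gap is called only where it is larger than 1.0 kcal/mol; no structure is optimised anew for either level: the geometries are those of B3LYP-D3(BJ)/def2-SVP.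

The tert-butyl member's barrier stands at 26.0 kcal/mol and the 3-methoxyphenyl member's at 24.6 kcal/mol at M06-2X/def2-TZVP: the 3-methoxyphenyl member has the lower one, by 1.4 kcal/mol.

At ωB97M-V/def2-TZVP the barrier is 22.8 kcal/mol for the tert-butyl member and 21.4 kcal/mol for the 3-methoxyphenyl member; the gap is 1.4 kcal/mol, and the lower barrier is the 3-methoxyphenyl member's.

With the change of level the tert-butyl member's barrier moves by -3.2 kcal/mol and the 3-methoxyphenyl member's by -3.2 kcal/mol: taken as the 3-methoxyphenyl member's barrier less the tert-butyl member's, the gap is -1.4 kcal/mol before the change and after, no move to the tenth.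

Taking the counted pairs of the class together, 420 pairs of 327 reactions, the same change of level moves a barrier by 2.6 kcal/mol in the median and a pair's gap by 0.1 kcal/mol, sizes without sign; eight of ten gaps move by 0.3 kcal/mol or less; 229 of the pairs have a gap that is called at M06-2X/def2-TZVP: at ωB97M-V/def2-TZVP the order is kept in 217 of these, turned round in none and too close to call in 12; the count holds this pair too.

With a further pair of the class in view, take the gap at M06-2X/def2-TZVP as the estimate of the gap at ωB97M-V/def2-TZVP, usually to within 0.3 kcal/mol; a single barrier is another matter: its median move, 2.6 kcal/mol, is at least twice the gap's, 0.1 kcal/mol; how true either level is lies outside these numbers.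

This pair's gap moves by 0.0 kcal/mol, within the 0.3 kcal/mol that eight of ten keep; the order of the two holds, with the 3-methoxyphenyl member the lower at M06-2X/def2-TZVP as at ωB97M-V/def2-TZVP.

How often such an estimate holds was counted on some computed cases of the class; for further cases it may hold less often.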